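In the reaction `C[C:9](O)=[C:6](C)C.N[CH:3]=[O:4]>>C[C:9]1(O)[CH:3](N)[O:4][C:6]1(C)C`, a hydroxyl group and a methyl group sit on C9, two methyl groups sit on C6, and C3 carries an amino group and a hydrogen. Sorted by what happens to the bonds, this step stands with steps that start from two molecules, from a public data set, recomputed alike, in which likewise a carbon-carbon bond forms, a carbon-oxygen bond forms, a carbon-carbon double bond becomes a single bond and a carbon-oxygen double bond becomes a single bond. Of a structure only the changing bonds, and which of them have an atom in common, decide on membership; 10 non-hydrogen atoms is the largest member's size. One molecule, `C[C:6](C)=[C:9](C)O`, is an enol, with its carbon-carbon double bond between C9 and C6. The other, `N[CH:3]=[O:4]`, is formamide, with C3 as its carbonyl carbon and O4 as its carbonyl oxygen. Each molecule brings one double bond to the step, and all four atoms of those two double bonds are reacting atoms. Between the molecules, C9-C3 forms and C6-O4 forms: the enol carbon bearing the hydroxyl group bonds to the carbonyl carbon, and the enol carbon bearing two methyl groups bonds to the carbonyl oxygen. In the same step C9-C6 drops to a single bond and C3-O4 drops to a single bond. At the saddle point C9, C3, O4 and C6 form a ring of four atoms. The product is an oxetane, a saturated four-membered ring of three carbons and one oxygen. In it O4 is an ether oxygen between C3 and C6, and C3, C9 and C6 are each saturated carbons. Electronic energies in the gas phase, barriers from the separated molecules; both levels on geometries from B3LYP-D3(BJ)/def2-SVP. Between M06-2X/def2-TZVP and ωB97M-V/def2-TZVP this step's barrier moves by -2.3 kcal/mol: from 56.4 kcal/mol to 54.1 kcal/mol. Over 193 steps of the class, computed alike, that change has a median of -1.5 kcal/mol; its middle eight tenths run from -2.3 kcal/mol to -0.9 kcal/mol: this step lies at the lower edge of that span. Take the barrier at M06-2X/def2-TZVP of a next step computed alike and add the median of its class; the barrier at ωB97M-V/def2-TZVP should lie within 0.8 kcal/mol of that: it held in eight of ten or more of these steps. Taken as it is, this step's barrier at M06-2X/def2-TZVP misses the one at ωB97M-V/def2-TZVP by 2.3 kcal/mol; the class's median added gives a sum of 54.9 kcal/mol, 0.8 kcal/mol away: within the allowance. This step belongs to the 193 steps counted.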